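The forecaster had the structures, the bonds that change, the level and the medium, and it had no number from the calculation. The reaction as drawn is `COC(=O)[N-:2][N+:9](C)=[CH2:5].FC(F)[C:7]#[CH:6]>>COC(=O)[N:2]1[N:9](C)[CH2:5][CH:6]=[C:7]1C(F)F`. As drawn, from left to right, this step is a 1,3-dipolar cycloaddition of an azomethine imine to an alkyne. Partner A is `[CH2:5]=[N+:9](C)[N-:2]C(=O)OC`, which bears N2, C5 and N9, and partner B is `[CH:6]#[C:7]C(F)F`, which bears C6 and C7.

The drawing shows the ester group on N2, a methyl group and a double bond to C5 on N9, and the difluoromethyl group on C7. The new bonds are C5-C6 and N2-C7, C5-N9 drops to a single bond, and C6-C7 drops from a triple to a double bond. The product is a five-membered ring holding both nitrogens.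

The forecaster reasoned that the ester group would spread out the negative charge on N2 and make that end a weaker nucleophile. It thought the methyl group on N9 would leave C5 a hard electrophilic carbon. It reasoned that the difluoromethyl group would polarize the triple bond and leave C6 the more electron-poor alkyne carbon. The electrophilic C5 would then meet an electron-poor C6, which the forecaster judged a poor polarity match. The loss of entropy should add to the cost in free energy. It expected a barrier above that of a well-matched pair of partners.

The forecaster reasoned that the end joining two carbons should be the more advanced one. It expected C5-C6 to be the shorter forming bond and N2-C7 the longer, and it thought neither end would dominate strongly. Both bonds should still be some way from their final lengths, and the alkyne should be only partly bent. The forecaster concluded that the transition state would be central.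

Now the calculation. Here the level is ωB97M-V/def2-TZVP//B3LYP-D3(BJ)/def2-SVP in the gas phase, energies are told in free energy (harmonic, 1 M) and a barrier is measured from the separated molecules, save where something else is named. The path has a single stage. The saddle point has a single imaginary frequency of 334i cm-1. For the step the calculation gives a barrier of 15.0 kcal/mol above the separated molecules, in free energy (harmonic, 1 M) at ωB97M-V/def2-TZVP//B3LYP-D3(BJ)/def2-SVP in the gas phase. The blind forecast of 27.0 kcal/mol for the barrier in free energy (harmonic, 1 M) above the separated molecules at ωB97M-V/def2-TZVP//B3LYP-D3(BJ)/def2-SVP in the gas phase turned out 12.0 kcal/mol too high. From end to end the step has a reaction energy that comes to -55.0 kcal/mol between the separate, relaxed molecules of the two sides, in free energy (harmonic, 1 M) at ωB97M-V/def2-TZVP//B3LYP-D3(BJ)/def2-SVP in the gas phase.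

What goes into the climb? The electronic distortion energy of partner A at B3LYP-D3(BJ)/def2-SVP in the gas phase, 7.8 kcal/mol, and that of partner B, 8.3 kcal/mol, are about the same. Against that stands an electronic interaction energy of -19.4 kcal/mol between the two distorted partners at the transition state at B3LYP-D3(BJ)/def2-SVP in the gas phase. On the orbital side, the gap from the HOMO of partner B to the LUMO of partner A at B3LYP-D3(BJ)/def2-SVP, 6.9 eV, is larger than the gap from the HOMO of partner A to the LUMO of partner B at B3LYP-D3(BJ)/def2-SVP, 5.9 eV.

Now the two forming bonds. At the new carbon-carbon link the optimised structure has C5-C6 measuring 2.24 Å at the transition state, compared with C5-C6 measuring 1.51 Å at the product end of the path. The blind forecast of 2.25 Å for C5-C6 at the transition state turned out 0.01 Å too long, which counts as a hit. The carbon-nitrogen link shows N2-C7 measuring 2.33 Å, compared with N2-C7 measuring 1.41 Å at the product end of the path. The blind forecast of 2.42 Å for N2-C7 at the transition state turned out 0.09 Å too long, which counts as a hit.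

For the electrons, the charges are IAO charges and the bond orders are of Wiberg's kind, in the IAO basis, at B3LYP-D3(BJ)/def2-SVP. On that count the saddle point carries C5-C6 with a bond order of 0.30 at the transition state and N2-C7 with a bond order of 0.22. The old bonds show C5-N9 with a bond order of 1.44 and C6-C7 with a bond order of 2.56. Charge has moved as well: partner A has given up 0.07 e of charge at the transition state, and partner B has taken up 0.07 e of charge at the transition state.

How far has the step come at the top of the pass? C5-C6 stands at 29% of its change in bond order at the transition state, and N2-C7 stands at 20% of its change in bond order. On average the two forming bonds stand at 25% of their change in bond order, with a synchronicity of 0.83 at the transition state. The blind forecast that the transition state would be central does not hold: the saddle point is early.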